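`C[SiH2:9][CH2:6]/[CH:7]=[CH:4]/c1ccccc1Cl>>C[SiH2:9][C@@H:4](c1ccccc1Cl)[CH:7]=[CH2:6]`

`C[SiH2:9][CH2:6]/[CH:7]=[CH:4]/c1ccc(F)cc1>>C[SiH2:9][C@H:4](c1ccc(F)cc1)[CH:7]=[CH2:6]`

The two reactions shown share their class: either one, taken from left to right as drawn, is a 1,3-silyl shift of an allylsilane.

Same in both reactions: the silicon Si9 with its methyl group and two hydrogens, and the three-carbon chain C6, C7, C4. Left-hand side of each: Si9 is bound to the methylene end C6, and the double bond lies between C7 and C4. Right-hand side of each: Si9 is bound to C4, and a terminal double bond lies between C6 and C7. C4 there carries four different groups (Si9, C7, the aryl ring and one hydrogen): a stereocentre. Bond changes, reading left to right: Si9-C4 forms, Si9-C6 breaks, C6-C7 rises to a double bond, C7-C4 drops to a single bond. The one changed group is the aryl ring. In the 2-chlorophenyl member the chlorine stands on the ring carbon next to the one bound to C4. In the 4-fluorophenyl member the fluorine stands on the ring carbon opposite that one. On each side of each reaction the ring is attached directly to C4, an atom whose bonds change, and the halogen is further off, out on the ring.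

Neither the kind of energy nor the medium changes: each number is an electronic reaction energy in the gas phase; the structures of reactants and products were optimised once, at B3LYP-D3(BJ)/def2-SVP, and both levels use them; one definition serves both members: right-hand side less left-hand side, taken between the reactant and the product, each at its lowest located minimum; two reaction energies within 1.0 kcal/mol of each other are too close to call; otherwise the more negative one is named as the lower.

At B3LYP/def2-SVP the reaction energy of the 2-chlorophenyl member is 7.7 kcal/mol and that of the 4-fluorophenyl member 8.7 kcal/mol: a difference of 1.0 kcal/mol, too close to call.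

Taken at B3LYP-D3(BJ)/def2-SVP, the reaction energy is 4.9 kcal/mol in the 2-chlorophenyl member's case and 6.2 kcal/mol in the 4-fluorophenyl member's, so that the 2-chlorophenyl member lies 1.3 kcal/mol lower.

The difference, the 4-fluorophenyl member's reaction energy less the 2-chlorophenyl member's, is itself a reaction energy: that of a formal exchange, the 4-fluorophenyl member's reaction run forwards and the 2-chlorophenyl member's run backwards.

From B3LYP/def2-SVP to B3LYP-D3(BJ)/def2-SVP, -2.8 kcal/mol is the shift of the 2-chlorophenyl member's reaction energy and -2.5 kcal/mol that of the 4-fluorophenyl member's; the difference reads +1.0 kcal/mol at B3LYP/def2-SVP and +1.3 kcal/mol at B3LYP-D3(BJ)/def2-SVP and so changes by 0.3 kcal/mol.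

Within the class (245 counted pairs from 186 reactions), a pair's difference changes by a median of 0.6 kcal/mol, against 2.2 kcal/mol for a reaction energy alone, both as sizes; in eight pairs out of ten the change is 1.2 kcal/mol or less; a lower member is named at B3LYP/def2-SVP in 117 pairs; at B3LYP-D3(BJ)/def2-SVP that member stays lower in 106, gives way in 1, and the call is too close in 10; this pair was itself counted.

For a pair of the class that was not counted, the difference at B3LYP-D3(BJ)/def2-SVP can be put equal to the one at B3LYP/def2-SVP, a rule that is off by 1.2 kcal/mol or less eight times out of ten; in 106 of the 117 ranked pairs the lower member stays the same; single reaction energies are shifted at least twice as much, 2.2 kcal/mol against 0.6 kcal/mol in the median; the counts compare one setting with the other and give no verdict on either level.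

Held against that rule, this pair's difference changes by 0.3 kcal/mol, within the rule's 1.2 kcal/mol; no ranking can be given at B3LYP/def2-SVP; at B3LYP-D3(BJ)/def2-SVP the 2-chlorophenyl member is the lower.

How often such an estimate holds was counted on some computed cases of the class; for further cases it may hold less often.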